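Question: how does the open chain `C=C=C(C)/C=C\N` close to the bicyclic `C=C1C2C(N)C12C`, where on the path does the transition state lie, and how high is the barrier?

Start from the drawing, `C=[C:6]=[C:2](C)/[CH:9]=[CH:1]\N>>C=[C:6]1[C:2]2(C)[CH:9]1[CH:1]2N`. C6 is the middle carbon of a cumulated pair of double bonds and carries a terminal methylene end. C2 is its neighbour and bears a methyl group. C2 is joined to C9, and C9 is doubly bonded to C1, which bears the amino group. In the product two three-membered rings share the C2-C9 edge, and the methylene end stays on C6 outside the rings. Two bonds form: C2-C1 closes one ring and C9-C6 closes the other. In the drawing C2-C6 drops to a single bond, and so does C9-C1. At the transition state the reacting atoms form a ring of four atoms.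

What would one expect from the structures alone? The forecaster reasoned that such a closure across a conjugated chain should be unfavourable by symmetry, so that it should cost a great deal of energy. It reasoned that the amino group would push electron density onto C9 and that C6 would be the natural site for C9 to attack. The forecaster pictured positive character on C1, which the nitrogen lone pair would steady, and it pictured extra electron density on C2. On this reasoning C9-C6 was expected to change before C2-C1. The forecaster thought that C2 would swing to C1 only afterwards, so that the path should run in two stages. It judged that the transition state should be central.

Now follow the path. Two conventions are needed: the level is B3LYP-D3(BJ)/def2-SVP in the gas phase and the energies are given in electronic energy, unless something else is named; a barrier is counted from the minimum at the reactant end of the path. Also, the bond orders are of Wiberg's kind, in the IAO basis.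

Look at the two carbon pairs that have to meet, at the start of the stretch: 1% into the stretch of the path in which the bonds change, the electronic energy at B3LYP-D3(BJ)/def2-SVP in the gas phase stands at 41.1 kcal/mol above the minimum at the reactant end of the path; C2-C1 is 2.31 Å long (bond order 0.05), C9-C6 is 2.32 Å long (0.07).

The next thing to ask is how high the top stands. The calculation finds a barrier in electronic energy above the minimum at the reactant end of the path at B3LYP-D3(BJ)/def2-SVP in the gas phase that comes to 74.9 kcal/mol. Beside it stands a barrier in electronic energy above the minimum at the reactant end of the path at ωB97M-V/def2-TZVP//B3LYP-D3(BJ)/def2-SVP in the gas phase that comes to 73.0 kcal/mol. On the height: the blind forecast of 45.0 kcal/mol for the barrier in electronic energy above the minimum at the reactant end of the path at B3LYP-D3(BJ)/def2-SVP in the gas phase lies 29.9 kcal/mol under the calculated value.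

Where is that top? The transition state lies at 55% of the stretch of the path in which the bonds change. As to its position, the blind forecast that the transition state would be central does not hold: judged by how far the bond changes have come, the transition state is late.

How do the two new bonds stand there? In the computed bond orders, C2-C1 is further along than C9-C6 at the transition state. Regarding the sequence along the whole path, the blind forecast that C9-C6 would change before C2-C1 along the path has the numbers leaning against it: they put C2-C1 ahead, though not by enough on every measure for a firm call. The forecast that the path would run in two stages does not hold: the path has a single stage.

Past the top, look again at the same two distances and their bond orders on the product side: 74% into the stretch of the path in which the bonds change, the electronic energy at B3LYP-D3(BJ)/def2-SVP in the gas phase stands at 62.5 kcal/mol above the minimum at the reactant end of the path; C2-C1 is 1.63 Å long (bond order 0.78), C9-C6 is 1.86 Å long (0.78).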